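Student: From one ring, `[H]/N=[C:2]1/[C:3](C)=[C:9]([NH2:8])[CH:4]1C`, two rearrangements were found; which bonds does each one touch, and how high does each barrier stand?

Tutor: Look at the drawing before any number. With labels the reactant reads `[H]/N=[C:2]1/[C:3](C)=[C:9](N)[CH:4]1C`. It is a four-membered carbon ring made of C2, C3, C9 and C4. C2 carries an imine nitrogen outside the ring. C3 carries a methyl group and is double-bonded to C9. C9 carries the amino group. C4 carries a hydrogen and a methyl group, and it is bonded to both C2 and C9.

C4 has two ring bonds, and here lies the fork. In channel 2 the bond C4-C2 breaks, and the product is the open chain `C/[CH:4]=[C:9](\N)[C:3](C)=[C:2]=N`. In the drawn product C4-C9 rises to a double bond, C9-C3 drops to a single bond, and C2-C3 rises to a double bond. Written out whole, this is `[H]/N=[C:2]1/[C:3](C)=[C:9](N)[CH:4]1C>>C[C:3](/[C:9](N)=[CH:4]/C)=[C:2]=N`. In channel 1 the bond C4-C9 breaks and C4-C3 forms. C9 leaves the ring, and what remains is a three-membered ring with C9 and its nitrogen N8 hanging from C3: `[H]/N=C1\[CH:4](C)[C:3]1(C)[C-:9]=[NH2+:8]`. That product is drawn with a negative formal charge on C9 and a positive one on N8.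

What would one expect from the structures alone? The forecaster reasoned that in channel 2 the double bond and the breaking single bond would reorganise as one. It thought that the imine and the amino group would both help that opening. For channel 1 the forecaster argued that the product would keep a small ring and would carry separated charges with nothing around to ease them. It reasoned that the transition state would bear a good part of that cost. The forecaster expected that channel 2 would have the lower barrier, and it expected a wide gap.

Now the saddle points. For the charges, bond orders are Wiberg bond orders in the IAO basis and charges are IAO charges, at B3LYP-D3(BJ)/def2-SVP on the data set's geometries. In channel 2 the reacting atoms form a ring of four atoms, and the calculation gives C4-C2 measuring 2.17 Å at the transition state of channel 2. The two atoms of that bond carry a charge of -0.25 e on C4 and a charge of 0.19 e on C2. On its position: the transition state of channel 2 is central. In channel 1 the reacting atoms form a ring of three atoms, and the calculation finds that C4-C9 at the transition state of channel 1, 2.27 Å, is longer than C4-C3, 2.00 Å. There the calculation puts a charge of -0.19 e on C9 at the transition state of channel 1 and a charge of -0.10 e on C4. On its position: the transition state of channel 1 is late.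

For the energies a convention is needed: energies are given in electronic energy at B3LYP-D3/TZVP in the gas phase, unless something else is named, and a barrier is counted from the reactant as the data set optimised it on its own. The energies are the RGD1 data set's own, at B3LYP-D3/TZVP; the set assigned each saddle point to its reaction with a trained classifier and reports no path followed from any of them at a DFT level; bond orders and charges are ours, at B3LYP-D3(BJ)/def2-SVP on the data set's geometries. On the two barriers: the blind forecast that channel 2 would have the lower barrier holds: the barrier in electronic energy at B3LYP-D3/TZVP in the gas phase (above the reactant as the data set optimised it on its own) on channel 2, 28.9 kcal/mol, is lower than that on channel 1, 70.2 kcal/mol. By the calculation, the barrier in electronic energy at B3LYP-D3/TZVP in the gas phase (above the reactant as the data set optimised it on its own) of channel 2 lies 41.3 kcal/mol below that of channel 1. On the size of that gap: the blind forecast of 15.0 kcal/mol for the gap by which channel 2 would lie below the other, both barriers taken in electronic energy at B3LYP-D3/TZVP in the gas phase (above the reactant as the data set optimised it on its own), came out 26.3 kcal/mol too small. For the two product sides the calculation finds that the reaction energy in electronic energy at B3LYP-D3/TZVP in the gas phase (between the molecules of the two sides, each as the data set optimised it on its own) on channel 1, 54.4 kcal/mol, is higher than that on channel 2, 6.3 kcal/mol. As the verdict, channel 2 is favoured over channel 1, of the channels that the data set holds from this reactant.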